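`C[C:9](=O)[NH:7]/[CH:6]=[N:3]\O`

What happens to the acetyl group in this molecule when it reacts on its own, and how high is the barrier?

Let us take it slowly and start with what the drawing shows. C9 is a carbonyl carbon: it carries a methyl group and a double-bonded oxygen, and its third neighbour is N7. N7 carries one hydrogen and is bound to C6. C6 carries one hydrogen and is joined by a double bond to N3, and N3 bears a hydroxyl group. The acetyl group stands at one end of a chain of three atoms, N7, C6 and N3, and the hydroxyl group stands at the other end.

Here is the reaction as drawn: `C[C:9](=O)[NH:7]/[CH:6]=[N:3]\O>>[H]/[N:7]=[CH:6]/[N:3](O)[C:9](C)=O`. Compare the two sides atom by atom. On the right, C9 is bound to N3, which now carries both the hydroxyl group and the acetyl group. N7 keeps its hydrogen and has a double bond to C6. The C9-N3 bond forms and the N7-C9 bond breaks. N7-C6 rises to a double bond and C6-N3 drops to a single bond. At the transition state, N7, C6, N3 and C9 form a ring of four atoms.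

Before any calculation, let us hear a forecaster who worked from the structures alone. The forecaster reasoned that the lone pair on N3 would have to attack C9 while the N7-C9 bond let go. It expected the four-membered arrangement to be costly to reach. It expected the amide stabilization of the N7-C9 bond to be given up on the way. It reasoned that the hydroxyl group would lower the nucleophilicity of N3 somewhat. From these costs it inferred a figure for the barrier.

On the sequence, the forecaster reasoned that a carbonyl carbon would react by addition and then by elimination. That should make C9-N3 change ahead of N7-C9. The path should then show two recognizable stages: a tetrahedral-like arrangement would build up, and N7 would be expelled subsequently. The forecaster reasoned that both bonds would be partly developed at the saddle point. It concluded that the transition state should lie in the central region.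

Now we can follow the calculation along the path. Barriers are counted from the minimum at the reactant end of the path; unless something else is named they are given in electronic energy, in the gas phase, at B3LYP-D3(BJ)/def2-SVP. Also, the bond orders are of Wiberg's kind, in the IAO basis and the charges are IAO charges.

Take a point on the climb and look at the two bonds at C9: at 25% of the stretch of the path in which the bonds change the electronic energy at B3LYP-D3(BJ)/def2-SVP in the gas phase is 15.8 kcal/mol above the minimum at the reactant end of the path, with C9-N3 at 3.00 Å (bond order 0.02), N7-C9 at 1.48 Å (0.91).

Now go on to the top of the path. How high is it? The calculation arrives at a 64.6 kcal/mol barrier in electronic energy above the minimum at the reactant end of the path at B3LYP-D3(BJ)/def2-SVP in the gas phase. Right beside it stands a 67.1 kcal/mol barrier in electronic energy above the minimum at the reactant end of the path at ωB97M-V/def2-TZVP//B3LYP-D3(BJ)/def2-SVP in the gas phase. On the height of the barrier, the blind forecast of 36.0 kcal/mol for the barrier in electronic energy above the minimum at the reactant end of the path at B3LYP-D3(BJ)/def2-SVP in the gas phase came out 28.6 kcal/mol too low.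

And where on the path does the transition state lie? The transition state comes at 59% of the stretch of the path in which the bonds change. The blind forecast that the transition state would be central holds: judged by how far the bond changes have come, the transition state is central.

Do the bonds change together, or one after the other? Take the breaking bond: N7-C9 is half changed at 46% of the stretch of the path in which the bonds change. For the forming bond, C9-N3 is half changed at 84% of that stretch. At the transition state, N7-C9 is further along than C9-N3. Turning to the sequence, the blind forecast that C9-N3 would change before N7-C9 along the path does not hold: along the path C9-N3 lags behind N7-C9. The forecast that the path would run in two stages does not hold: the path has a single stage.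

Past the top, the same pair of bonds deserves a second look: at 76% of the stretch of the path in which the bonds change the electronic energy at B3LYP-D3(BJ)/def2-SVP in the gas phase is 54.4 kcal/mol above the minimum at the reactant end of the path, with C9-N3 at 2.12 Å (bond order 0.40), N7-C9 at 2.70 Å (0.08). Note that the point at 76% of that stretch is not the path's end: its energy stands 59.2 kcal/mol above the minimum at the product end of the path. The step as a whole carries a reaction energy in electronic energy between the minima at the two ends of the path at B3LYP-D3(BJ)/def2-SVP in the gas phase that comes to -4.8 kcal/mol.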